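The forecaster could see the two structures and the bonds that change, and it could see the level and the medium; it could see no number of the calculation. The reaction as drawn is `CC(C)/[CH:9]=[S+:3]/[O-:7].CC(=O)[C:2](C)=[CH2:5]>>CC(=O)[C@@:2]1(C)[O:7][S:3][C@@H:9](C(C)C)[CH2:5]1`.

As drawn, from left to right, this step is a 1,3-dipolar cycloaddition of a sulfine (a thiocarbonyl oxide) to an alkene. Partner A is `CC(C)/[CH:9]=[S+:3]/[O-:7]`, which bears S3, O7 and C9, and partner B is `[CH2:5]=[C:2](C)C(C)=O`, which bears C2 and C5.

Which bonds are at stake? Two bonds form, C9-C5 and O7-C2, and a ring of five atoms closes on C2, O7, S3, C9 and C5. C9-S3 drops to a single bond, and C5-C2 drops to a single bond. C5 is the unsubstituted methylene end of the alkene, and C2 carries a methyl group and the acetyl group.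

What should the distances be at the transition state? The forecaster reasoned that C5 would be the electrophilic position, conjugated to the ketone. It expected the nucleophilic sulfine carbon C9 to reach C5 easily. The forecaster judged that C2 would become a quaternary centre. It thought the sulfine oxygen would be the less nucleophilic end of the dipole and that O7 would close onto C2 late. The C9-C5 distance at the transition state was therefore expected to be clearly shorter than the O7-C2 distance.

How high should the barrier be? The forecaster reasoned that sulfines would be moderately reactive dipoles and that this alkene would be only modestly activated. It guessed a figure for the barrier on those terms.

What should the transition state look like? The forecaster reasoned that both new bonds would still be long and that the cost of pyramidalizing C2 would still be largely unpaid. It concluded that the transition state would be central.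

How high is the climb in the calculation? Energies are given in electronic energy at ωB97M-V/def2-TZVP//B3LYP-D3(BJ)/def2-SVP in the gas phase, unless something else is named, and a barrier is counted from the complex of the two partners. The calculation gives a 15.8 kcal/mol barrier in electronic energy above the complex of the two partners at ωB97M-V/def2-TZVP//B3LYP-D3(BJ)/def2-SVP in the gas phase. The blind forecast of 17.5 kcal/mol for the barrier in electronic energy above the complex of the two partners at ωB97M-V/def2-TZVP//B3LYP-D3(BJ)/def2-SVP in the gas phase came out 1.7 kcal/mol too high, which counts as a hit. The step as a whole comes to a -31.7 kcal/mol reaction energy in electronic energy between the minima at the two ends of the path at ωB97M-V/def2-TZVP//B3LYP-D3(BJ)/def2-SVP in the gas phase.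

What does reaching the saddle point ask of each partner? The electronic distortion energy of partner B at B3LYP-D3(BJ)/def2-SVP in the gas phase, 9.3 kcal/mol, is smaller than that of partner A, 13.1 kcal/mol. Set against these two costs stands an electronic interaction energy of -23.7 kcal/mol between the two distorted partners at the transition state at B3LYP-D3(BJ)/def2-SVP in the gas phase.

What do the forming bonds measure? The calculation locates a saddle point with a single imaginary frequency of 313i cm-1. The optimised structure has C9-C5 measuring 2.09 Å at the transition state. The forecast of 2.20 Å for C9-C5 came out 0.11 Å too long, which counts as a hit. The same structure has O7-C2 measuring 2.50 Å. The forecast of 2.45 Å for O7-C2 came out 0.05 Å too short, which counts as a hit. In the closed ring the path arrives at C9-C5 measuring 1.55 Å at the product end of the path and O7-C2 measuring 1.43 Å.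

The last question concerns the look of the saddle point. By bond order is meant the Wiberg bond order in the IAO basis, by charge the IAO charge, at B3LYP-D3(BJ)/def2-SVP. How far have the two forming bonds come there? The structure carries a bond order of 0.45 for C9-C5 at the transition state and a bond order of 0.15 for O7-C2. In terms of progress, C9-C5 stands at 44% of its change in bond order, and O7-C2 stands at 15% of its change in bond order. On average the two forming bonds stand at 30% of their change in bond order. The blind forecast that the transition state would be central does not hold: the saddle point is early.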